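`C=C/[CH:8]=[N+:2](/C)[O-:6].c1cc([C:1]#[CH:7])co1`

The question is how high the barrier of this step stands, and which of its several possible numbers that word means. In the first partner, C8 carries a vinyl group and a hydrogen and is doubly bonded to N2. N2 carries a methyl group and O6, with a formal positive charge on N2 and a formal negative charge on O6. In the second partner, C1 carries a furan ring and is triply bonded to C7, the terminal carbon with its hydrogen. The reaction as drawn is `C=C/[CH:8]=[N+:2](/C)[O-:6].c1cc([C:1]#[CH:7])co1>>C=C[C@H:8]1[N:2](C)[O:6][CH:7]=[C:1]1c1ccoc1`. As drawn, from left to right, this step is a 1,3-dipolar cycloaddition of a nitrone to an alkyne. C8-C1 and O6-C7 form, C8-N2 drops to a single bond, and C1-C7 drops to a double bond. The product ring has five atoms: C8, N2, O6, C7 and C1.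

The forecaster reasoned that the loss of conjugation in both partners would set the barrier. The forecaster thought the vinyl group on C8 would raise the barrier slightly. The forecaster judged the net effect of both groups on the barrier to be small. The forecaster expected a downhill reaction with a limited release of energy. The forecaster reasoned that the weak nitrogen-oxygen bond in the ring would limit that release. The forecaster assumed that the conjugation of the furan would be only partly retained in the product.

To put numbers on this, energies are given in electronic energy at ωB97M-V/def2-TZVP//B3LYP-D3(BJ)/def2-SVP in the gas phase and a barrier is counted from the separated molecules, unless something else is named. The calculation arrives at a 14.9 kcal/mol barrier above the separated molecules, in electronic energy at ωB97M-V/def2-TZVP//B3LYP-D3(BJ)/def2-SVP in the gas phase. On the height of the saddle point, the blind forecast of 14.5 kcal/mol for the barrier in electronic energy above the separated molecules at ωB97M-V/def2-TZVP//B3LYP-D3(BJ)/def2-SVP in the gas phase turned out 0.4 kcal/mol too low, which counts as a hit.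

Zero-point energy is the vibrational energy that a molecule keeps even in its lowest vibrational state. Next comes a 15.8 kcal/mol barrier above the separated molecules, in electronic energy with zero-point energy at ωB97M-V/def2-TZVP//B3LYP-D3(BJ)/def2-SVP in the gas phase. At B3LYP-D3(BJ)/def2-SVP in the gas phase, electronic energy with zero-point energy in place of electronic energy moves the barrier, counted from the separated molecules, by 0.9 kcal/mol: the two values count as about the same. Enthalpy places the saddle point at a 15.3 kcal/mol barrier above the separated molecules, in enthalpy at ωB97M-V/def2-TZVP//B3LYP-D3(BJ)/def2-SVP in the gas phase. Free energy brings a 28.6 kcal/mol barrier above the separated molecules, in free energy (harmonic, 1 atm) at ωB97M-V/def2-TZVP//B3LYP-D3(BJ)/def2-SVP in the gas phase. At B3LYP-D3(BJ)/def2-SVP in the gas phase, free energy (harmonic, 1 atm) in place of electronic energy raises the barrier, counted from the separated molecules, by 13.7 kcal/mol. The treatment of the low modes yields a 29.4 kcal/mol barrier above the separated molecules, in free energy (low modes after Grimme, 1 atm) at ωB97M-V/def2-TZVP//B3LYP-D3(BJ)/def2-SVP in the gas phase. The standard state is the remaining choice, and it gives a 26.7 kcal/mol barrier above the separated molecules, in free energy (harmonic, 1 M) at ωB97M-V/def2-TZVP//B3LYP-D3(BJ)/def2-SVP in the gas phase. With both choices made, the step shows a 27.5 kcal/mol barrier above the separated molecules, in free energy (low modes after Grimme, 1 M) at ωB97M-V/def2-TZVP//B3LYP-D3(BJ)/def2-SVP in the gas phase.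

The step leads to a -45.5 kcal/mol reaction energy between the separate, relaxed molecules of the two sides, in electronic energy at ωB97M-V/def2-TZVP//B3LYP-D3(BJ)/def2-SVP in the gas phase. The blind forecast of -21.0 kcal/mol for the reaction energy in electronic energy between the separate, relaxed molecules of the two sides at ωB97M-V/def2-TZVP//B3LYP-D3(BJ)/def2-SVP in the gas phase turned out 24.5 kcal/mol too high. The path spans a -38.5 kcal/mol reaction energy between the minima at the two ends of the path, in electronic energy at ωB97M-V/def2-TZVP//B3LYP-D3(BJ)/def2-SVP in the gas phase. The same path also carries a -34.8 kcal/mol reaction energy between the minima at the two ends of the path, in electronic energy at B3LYP-D3(BJ)/def2-SVP in the gas phase.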